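`N/[C:3](O)=[CH:7]/[CH:1]=[O:6]`

Bonds to sort out in this step are C3-O6, C3-C7, C1-C7 and C1-O6: `N/[C:3](O)=[CH:7]/[CH:1]=[O:6]>>N[C@@:3]1(O)[O:6][CH:1]=[CH:7]1`. The steps classed with this one are steps that start from one molecule, taken from a public data set and computed anew; they share one pattern of bonds with it: a carbon-oxygen bond forms, a carbon-carbon single bond becomes a double bond, a carbon-carbon double bond becomes a single bond and a carbon-oxygen double bond becomes a single bond. Membership goes by the changing bonds and by which of them share an atom, not by what else the molecule bears; the largest member has 9 non-hydrogen atoms.

The reactant is an open chain that runs C3, C7, C1, O6. C3 stands at one end: it carries an amino group and a hydroxyl group, bears no hydrogen, and is double-bonded to C7. C7 carries one hydrogen and is single-bonded to C1. C1 carries one hydrogen and is the carbon of an aldehyde group, double-bonded to O6, and O6 closes the chain as the other end with nothing further on it. The step joins these two ends of the chain. C3-O6 forms, C3-C7 drops to a single bond, C1-C7 rises to a double bond and C1-O6 drops to a single bond. At the saddle point the reacting atoms form a ring of four atoms. What is new in the product is a four-membered ring holding one oxygen. C3 is now a ring carbon with four different groups on it, amino, hydroxyl, O6 and C7, and the drawing gives it a defined configuration. O6 now bears two carbons, C3 and C1.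

Counted from the minimum at the reactant end of the path: electronic energies, gas phase, geometries from B3LYP-D3(BJ)/def2-SVP throughout. This step's barrier is 50.3 kcal/mol at B3LYP/def2-SVP and 50.5 kcal/mol at B3LYP-D3(BJ)/def2-SVP: it moves by +0.2 kcal/mol. Over 123 steps of the class, computed alike, that change has a median of +0.3 kcal/mol; its middle eight tenths run from -0.2 kcal/mol to +0.7 kcal/mol: this step lies inside that span. A small median move, +0.3 kcal/mol: the allowance is what to mind; what carries over to a next step computed alike is the barrier at B3LYP/def2-SVP plus the class's median, with an allowance of 0.5 kcal/mol, as an estimate of the barrier at B3LYP-D3(BJ)/def2-SVP: the sum lay that near in eight of ten or more of the steps counted. Taken as it is, this step's barrier at B3LYP/def2-SVP misses the one at B3LYP-D3(BJ)/def2-SVP by 0.2 kcal/mol; the sum with the median, 50.6 kcal/mol, is 0.1 kcal/mol off, within the allowance. This step is itself among the 123 steps counted.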